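I start with the drawing: `c12S[C@H](C(N([CH2:8]C3CCC3)c2cccc1)=O)CC(=O)NO.c1cccc2C(=O)[N:4](C(=O)c12)[O:9]>>ONC(=O)C[C@H]1C(=O)N([CH:8]C2CCC2)c2ccccc2S1.c1cc2C([N:4]([OH:9])C(c2cc1)=O)=O`. C8 is a methylene carbon. It carries H8, is bonded to the ring nitrogen and bears the cyclobutyl group. That nitrogen also holds a carbonyl carbon and a carbon of the fused benzene ring. On the other partner, O9 sits on N4, and N4 stands between two carbonyl groups. H8 has to leave C8 and land on O9. C8-H8 breaks. H8-O9 forms.

In kind, the step is a hydrogen atom transfer to the phthalimide N-oxyl radical.

What should the structures alone tell me? The forecaster was shown the drawings, the changing bonds, the method and what was asked, but no number. The forecaster reasoned that the lone pair on the nitrogen next to C8 should give only limited help to the developing radical. It reasoned that this lone pair was shared with the carbonyl and the fused aryl ring. The forecaster judged that C8-H8 should be somewhat weakened. The forecaster argued that the electrophilic oxyl radical and a somewhat electron-rich C8-H8 bond should form a polar match, and that this match should lower the barrier. It expected free energy to add to the electronic barrier because soft motions between the partners should become restricted at the saddle point. The forecaster pictured H8 just past the midpoint between C8 and O9. It expected C8-H8 to be stretched well beyond its normal length.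

Now I go to the geometry. In the reactant I find C8-H8 measuring 1.09 Å at the path's reactant end. The saddle point has 1.22 Å for H8-O9 and 1.32 Å for C8-H8. In the product I find an H8-O9 length of 0.98 Å at the path's product end.

On the forming bond, the blind forecast of 1.20 Å for H8-O9 at the saddle point is 0.02 Å shorter than the calculated value. The forecast of 1.30 Å for C8-H8 is 0.02 Å shorter than the calculated value.

I check N4-O9 as well. The optimised structures show N4-O9 of length 1.25 Å at the reactant end, an N4-O9 distance of 1.33 Å at the saddle point and an N4-O9 distance of 1.36 Å at the path's product end.

Next I need the energy. For the energies, numbers mean gas-phase free energy (low modes treated after Grimme, at 298 K and 1 atm), measured from the complex of the two partners. The neural network potential OrbMol v2 provided both energies and geometries. The potential imitates ωB97M-V/def2-TZVPD. Each electronic energy includes a correction from a small network trained on similar steps at the potential's target DFT level.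

How high is the step? The calculation arrives at a barrier of 18.8 kcal/mol. The blind guess of 14.0 kcal/mol for the barrier lies 4.8 kcal/mol under the calculated value. The start is one located arrangement of the partners, in one conformer, which need not be the lowest.

Where does the step finish? I write down a reaction energy that comes to 11.6 kcal/mol from the first minimum to the last, the products staying together as one complex. The thermal terms were taken from the uncorrected potential.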